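Look first at what sits on the reacting atoms in `COC[CH2:6][S:4][S@:1](C)=[O:8]>>COC[CH:6]=[S:4].C[S:1][OH:8]`. C6 is a methylene carbon: it carries H6, a second hydrogen, a methoxymethyl group and S4. S4 is joined to S1, and S1 bears a methyl group and the doubly bonded O8. As drawn, from left to right, this step is a syn elimination of a thiosulfinate over five centres, giving a thiocarbonyl compound and a sulfenic acid. Which bonds must change? H6-C6 breaks, H6-O8 forms, and S4-S1 breaks. What does that ask of the reacting atoms? H6 passes from C6 to O8, and at the saddle point the reacting atoms form a ring of five atoms. What is new in the products? C6-S4 rises to a double bond, and S1-O8 drops to a single bond. O8 now bears the former H6 in the sulfenic acid `CSO`, and the thiocarbonyl compound is `COCC=S`. The geometries come from B3LYP-D3(BJ)/def2-SVP; the barriers, electronic energies in the gas phase, count from the reactant at its lowest located minimum. At B3LYP/def2-SVP this step's barrier is 18.1 kcal/mol, at B3LYP-D3(BJ)/def2-SVP 19.8 kcal/mol: a move by +1.7 kcal/mol. Among the 96 steps of its class computed alike the median move is +0.7 kcal/mol; between +0.1 kcal/mol and +1.9 kcal/mol lie eight of ten: this step lies inside that span. The median move of the class, +0.7 kcal/mol, falls short of the allowance in size, so the allowance weighs more; for a next step of this class computed alike, add the class's median to its barrier at B3LYP/def2-SVP and allow 1.2 kcal/mol either way for the barrier at B3LYP-D3(BJ)/def2-SVP: for eight of ten or more of the counted steps the allowance was enough. Before anything is added, this step's two barriers stand 1.7 kcal/mol apart; with the median added the sum reads 18.8 kcal/mol and misses by 1.0 kcal/mol: within the allowance. The 96 steps counted include this step. A basis as small as def2-SVP describes oxidised sulfur poorly. With the geometries unchanged, a better level, ωB97M-V/def2-TZVP, gives this step a barrier of 29.1 kcal/mol.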